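`Fc1ccc([N:6]=[N+:4]=[N-:9])cc1.CCO[C:2]#[CH:3]>>CCO[c:2]1[n:6](-c2ccc(F)cc2)[n:4][n:9][cH:3]1`

`Fc1ccc([N:6]=[N+:4]=[N-:9])cc1.COC[C:2]#[CH:3]>>COC[c:2]1[n:6](-c2ccc(F)cc2)[n:4][n:9][cH:3]1`

Each of the two reactions drawn here, read from left to right, is a 1,3-dipolar cycloaddition of an azide to an alkyne.

Common to the ethoxy member and the methoxymethyl member is the azide, para-fluorophenyl azide. Its chain of three nitrogen atoms runs from N6, bonded to the aromatic ring, through N4, drawn with a formal positive charge, to N9, drawn with a formal negative charge. Common to both as well is the reacting part of the alkyne: a terminal triple bond C2-C3, with a hydrogen on C3 and a substituent on C2. In each reaction two new bonds form, N6-C2 and N9-C3, and none is drawn as breaking. These two bonds join the three nitrogen atoms, C3 and C2 into one ring of five atoms, in which C2-C3 is a ring bond.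

The one group that is changed is the substituent on C2, an atom that gains a bond to N6. In the ethoxy member, C2 carries the oxygen of an ethoxy group directly. In the methoxymethyl member, C2 carries a methylene carbon, and the oxygen of a methoxy group stands on that methylene. Each group holds the same atoms, joined in a different order. Each product is a triazole: N6 bears the para-fluorophenyl ring, C2 beside it bears the ethoxy group or the methoxymethyl group, and C3 keeps its hydrogen.

Both members' barriers are counted from the separated molecules; which barrier is the lower is said only for gaps over 1.0 kcal/mol; all barriers here come from one level, B3LYP-D3(BJ)/def2-SVP, in the gas phase; both kinds of energy rest on the geometries computed at B3LYP-D3(BJ)/def2-SVP, and the harmonic frequencies are computed there too; for the free energies every molecule counts as an ideal gas at 1 atm and 298.15 K; the free energy, unlike the electronic energy, counts that two separate molecules give up free motion to reach one saddle point. In electronic energy the calculation gives 12.6 kcal/mol for the ethoxy member and 10.1 kcal/mol for the methoxymethyl member: the two lie 2.5 kcal/mol apart, and the methoxymethyl member has the lower barrier. The ethoxy member's barrier stands at 23.6 kcal/mol and the methoxymethyl member's at 23.5 kcal/mol in free energy: the two lie 0.1 kcal/mol apart, too close to call. Between electronic energy and free energy the two barriers move by +11.0 kcal/mol (the ethoxy member) and +13.4 kcal/mol (the methoxymethyl member); the methoxymethyl member's barrier less the ethoxy member's makes a gap of -2.5 kcal/mol before the change and of -0.1 kcal/mol after, a move of 2.4 kcal/mol. Over 420 counted pairs, made of 327 reactions of this class, the sizes of the moves have these medians: 12.5 kcal/mol for a barrier, 0.5 kcal/mol for a gap; for eight of ten gaps the move is 1.0 kcal/mol or less; of the 226 pairs whose gap is called in electronic energy, the order is kept in free energy by 165, turned round by 3 and too close to call for 58; this pair is one of those counted. Should a further pair of this class come up, the gap in free energy is usually found within 1.0 kcal/mol of the gap in electronic energy; the barriers themselves move at least twice as far: 12.5 kcal/mol in the median against 0.5 kcal/mol; how true the harmonic treatment is lies outside these numbers. Worked on this pair: a move of 2.4 kcal/mol, beyond the 1.0 kcal/mol that eight of ten keep; and the order that is called in electronic energy cannot be called in free energy.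

How often such an estimate holds was counted on some computed cases of the class; for further cases it may hold less often.

Outside that comparison, on the same geometries, the more reliable ωB97M-V/def2-TZVP gives electronic barriers of 18.5 kcal/mol for the ethoxy member and 17.4 kcal/mol for the methoxymethyl member. In free energy, by the same corrections as above, they become 29.5 kcal/mol for the ethoxy member and 30.8 kcal/mol for the methoxymethyl member, so there the ethoxy member has the lower barrier.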